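Which groups sit on or next to the reacting atoms? The step as drawn is `C/[C:8]([CH3:1])=[C:3](\c1ccc(C#N)cc1)[CH:9]=[O:6]>>C[C:8](=[CH2:1])/[C:3](c1ccc(C#N)cc1)=[CH:9]\[OH:6]`. On the left stands the enal `C[C:8]([CH3:1])=[C:3]([CH:9]=[O:6])c1ccc(C#N)cc1`. Its carbon C1 belongs to a methyl group on C8, and C8 carries a second methyl group. O6 is the carbonyl oxygen of the aldehyde group, whose carbon C9 is attached to C3. A para-cyanophenyl ring sits on C3. On the right stands the dienol `C=C(C)/C(=C\O)c1ccc(C#N)cc1`.

The step drawn here, read from left to right, is a [1,5] sigmatropic shift of hydrogen from a methyl group, cis to the carbonyl group, to the oxygen of an enone or enal, giving a dienol.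

Which atoms link the two ends of the shift? The chain C1, C8, C3, C9, O6 joins the carbon that gives up H1 to the oxygen that receives it, and it counts five atoms.

Which bonds are new on the product side, and which are gone? The H1-O6 bond forms and the H1-C1 bond breaks. Along the chain, C1-C8 rises to a double bond and C8-C3 drops to a single bond. C3-C9 rises to a double bond and C9-O6 drops to a single bond.

What do the end atoms become? C1 is a methylene end of the diene on the product side. The diene runs from C1 to C9, and O6 and H1 form the hydroxyl group on C9.

The two reaction energies told here are taken between the reactant and the product, each at its lowest located minimum, as the product side's energy less the reactant side's; everything here is at B3LYP-D3(BJ)/def2-SVP in the gas phase, the geometries and harmonic frequencies too; in this class one molecule becomes another. The correction of this step is +0.9 kcal/mol: its reaction energy is 7.2 kcal/mol in electronic energy and 8.1 kcal/mol with zero-point energy. Zero-point energy is what vibrations hold even at absolute zero; no molecule is gained or lost here, so the correction reflects stiffer or softer vibrations, not more or fewer of them. Leaving the class aside and counting all 14,077 computed steps in which one molecule becomes another, none larger than 26 non-hydrogen atoms, the corrections centre on a median of 0.0 kcal/mol, with four in five between -0.9 kcal/mol and +1.8 kcal/mol; without a class to go by, the estimate is the electronic reaction energy itself, give or take 1.8 kcal/mol. In this one class 153 steps are counted: median correction +0.8 kcal/mol, four fifths of them between +0.5 kcal/mol and +1.0 kcal/mol; this step lies inside that range. To estimate the reaction energy with zero-point energy of a further step of this class, add 0.8 kcal/mol to its electronic reaction energy and allow 0.3 kcal/mol (how far that range reaches from its median); what the margin covers is the correction's spread, not the error of a reaction energy. Here the rule by the count of molecules leaves 7.2 kcal/mol as it stands, and the calculation gives 8.1 kcal/mol: a gap of 0.9 kcal/mol, inside that rule's margin of 1.8 kcal/mol. By the class's rule the estimate is 7.2 kcal/mol plus 0.8 kcal/mol, or 8.0 kcal/mol: a gap of 0.1 kcal/mol to the computed 8.1 kcal/mol, inside that rule's margin of 0.3 kcal/mol; the nearer estimate is the class's.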